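Student: How far does the barrier of this step differ from one level of theory to another?

Tutor: Begin with the drawing: `COC(=O)[C:3](C)=[N+:1]=[N-:7].COC(=O)OC[C:8]#[CH:4]>>COC(=O)OC[C:8]1=[CH:4][C@@:3](C)(C(=O)OC)[N:1]=[N:7]1`. The diazo carbon C3 carries a methyl group and a methyl ester group, N1 is bonded to it, and N7 is the terminal nitrogen. In the other molecule, C4 is the alkyne end with its hydrogen, and C8 carries a methylene group whose oxygen leads on to a methyl carbonate. As drawn, from left to right, this step is a 1,3-dipolar cycloaddition of a diazo compound to an alkyne. Two bonds form, C3-C4 and N7-C8, C4-C8 drops to a double bond, and C3-N1 drops to a single bond. The product is a five-membered ring in which C3 holds the methyl group and the ester group. At the saddle point, the reacting atoms form a ring of five atoms.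

The saddle point and the minima on both sides were optimised at B3LYP-D3(BJ)/def2-SVP. Every other level here is a single point on those geometries. That leaves three questions. How high is the barrier at each level? What reaction energy does each level give? And how far does each barrier lie from the one at the geometry's own level?

For the energies, here the level is B3LYP-D3(BJ)/def2-SVP in the gas phase, energies are told in electronic energy and a barrier is measured from the separated molecules, save where something else is named. For the step as drawn, the calculation gives an 11.1 kcal/mol barrier in electronic energy above the separated molecules at B3LYP-D3(BJ)/def2-SVP in the gas phase. The first single point brings a 19.6 kcal/mol barrier in electronic energy above the separated molecules at B3LYP/def2-SVP//B3LYP-D3(BJ)/def2-SVP in the gas phase. The second brings an 18.8 kcal/mol barrier in electronic energy above the separated molecules at B3LYP/6-31G(d)//B3LYP-D3(BJ)/def2-SVP in the gas phase. The third yields a 10.3 kcal/mol barrier in electronic energy above the separated molecules at B3LYP-D3(BJ)/6-31G(d)//B3LYP-D3(BJ)/def2-SVP in the gas phase, and the fourth yields a 14.4 kcal/mol barrier in electronic energy above the separated molecules at M06-2X/6-31G(d)//B3LYP-D3(BJ)/def2-SVP in the gas phase.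

Now the product side of the path. Starting from the geometry's own level, we have a reaction energy that comes to -48.8 kcal/mol in electronic energy between the separate, relaxed molecules of the two sides at B3LYP-D3(BJ)/def2-SVP in the gas phase. The single points, in the same order, begin with a reaction energy that comes to -41.3 kcal/mol in electronic energy between the separate, relaxed molecules of the two sides at B3LYP/def2-SVP//B3LYP-D3(BJ)/def2-SVP in the gas phase. Next stands a reaction energy that comes to -44.7 kcal/mol in electronic energy between the separate, relaxed molecules of the two sides at B3LYP/6-31G(d)//B3LYP-D3(BJ)/def2-SVP in the gas phase. The third single point brings a reaction energy that comes to -52.2 kcal/mol in electronic energy between the separate, relaxed molecules of the two sides at B3LYP-D3(BJ)/6-31G(d)//B3LYP-D3(BJ)/def2-SVP in the gas phase, and the fourth brings a reaction energy that comes to -54.3 kcal/mol in electronic energy between the separate, relaxed molecules of the two sides at M06-2X/6-31G(d)//B3LYP-D3(BJ)/def2-SVP in the gas phase.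

Now set each barrier against the geometry's own level, again in the same order. To begin, from B3LYP-D3(BJ)/def2-SVP to B3LYP/def2-SVP//B3LYP-D3(BJ)/def2-SVP the barrier, counted from the separated molecules, rises by 8.5 kcal/mol; both barriers are in electronic energy in the gas phase. Next, from B3LYP-D3(BJ)/def2-SVP to B3LYP/6-31G(d)//B3LYP-D3(BJ)/def2-SVP the barrier, counted from the separated molecules, rises by 7.7 kcal/mol; both barriers are in electronic energy in the gas phase. For the third single point, from B3LYP-D3(BJ)/def2-SVP to B3LYP-D3(BJ)/6-31G(d)//B3LYP-D3(BJ)/def2-SVP the barrier, counted from the separated molecules, moves by 0.8 kcal/mol: the two values count as about the same; both barriers are in electronic energy in the gas phase. And for the fourth, from B3LYP-D3(BJ)/def2-SVP to M06-2X/6-31G(d)//B3LYP-D3(BJ)/def2-SVP the barrier, counted from the separated molecules, rises by 3.3 kcal/mol; both barriers are in electronic energy in the gas phase.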